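The bonds to be made and the bonds to be cut can be read from the labelled atoms of the scheme: `CC(C)(C)[N:5]=[N+:7]=[N-:1].C[C:9]#[C:2]Br>>CC(C)(C)[n:5]1[n:7][n:1][c:2](Br)[c:9]1C`. The step drawn here, read from left to right, is a 1,3-dipolar cycloaddition of an azide to an alkyne. Two bonds form, N5-C9 and N1-C2. No bond breaks outright, and every atom on the left of the arrow is still there on the right. The three bonds whose order goes down are N5-N7, N7-N1 and C9-C2.

Take the azide `CC(C)(C)[N:5]=[N+:7]=[N-:1]` as drawn. It is tert-butyl azide, a chain of three nitrogens attached to a tert-butyl group. N5 is the nitrogen that carries that group, N7 is the middle one with the formal plus charge, and N1 is the free end with the formal minus charge. N5-N7 and N7-N1 are both drawn as double bonds. The alkyne `C[C:9]#[C:2]Br` is a molecule of three carbons and one bromine. C9 and C2 are its two alkyne carbons, joined by a triple bond. C9 carries a methyl group, C2 carries the bromine, and neither has a hydrogen on it. The labels fix the pairing in this step: the nitrogen with the tert-butyl group goes to the methyl-bearing carbon, and the free end of the azide goes to the bromine-bearing carbon.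

What is new in the product `C[c:9]1[c:2](Br)[n:1][n:7][n:5]1C(C)(C)C` is a five-membered triazole ring, built from the three nitrogens and the two alkyne carbons. On that ring the tert-butyl group stays on N5, with the methyl group on the neighbouring C9 and the bromine on C2, which now has N1 as its ring neighbour. The formal charges of the azide are gone from the drawing, and the product is one neutral molecule.

Both barriers are electronic energies in the gas phase, counted from the separated molecules, on geometries from B3LYP-D3(BJ)/def2-SVP. This step's barrier is 24.8 kcal/mol at B3LYP/def2-SVP and 17.6 kcal/mol at B3LYP-D3(BJ)/def2-SVP: it moves by -7.2 kcal/mol. Its class, 131 steps computed alike, has a median of -6.6 kcal/mol for that change, with eight of ten from -8.0 kcal/mol to -5.2 kcal/mol: this step lies inside that span. A next step of this class computed alike: its barrier at B3LYP/def2-SVP plus the class's median, give or take 1.4 kcal/mol, is what to expect at B3LYP-D3(BJ)/def2-SVP: it held in eight of ten or more of these steps. On this step itself 24.8 kcal/mol with the median added gives 18.2 kcal/mol, 0.6 kcal/mol from the 17.6 kcal/mol at B3LYP-D3(BJ)/def2-SVP: within that allowance; without the median added the miss is 7.2 kcal/mol; this step is one of the 131 steps counted.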